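Student: What happens to the atoms when these two molecules react?

Tutor: Read the groups at the reacting atoms off the drawing: `Cl[C:7]1=[CH:8]C[CH:5]=[CH:2]1.C[CH:9]=[O:6]>>C[C@H:9]1[C@@H:5]2C[C@@H:8]([C:7](Cl)=[CH:2]2)[O:6]1`. As drawn, from left to right, this step is a hetero-Diels-Alder reaction of a diene with a heterodienophile. The diene, `Cl[C:7]1=[CH:8]C[CH:5]=[CH:2]1`, is a five-membered carbon ring with double bonds C7-C8 and C5-C2, and a methylene group links its two ends, C5 and C8. Chlorine sits on C7, right next to C8, while C5 and C8 each carry one hydrogen. The heterodienophile, `C[CH:9]=[O:6]`, is acetaldehyde: C9 carries a methyl group and a hydrogen and is double-bonded to O6. The product, `C[C@H:9]1[C@@H:5]2C[C@@H:8]([C:7](Cl)=[CH:2]2)[O:6]1`, is a bridged bicycle: O6 and C9 form one bridge between C8 and C5, the methylene group a second, and C7 with C2 the third. On the product side, C5-C9 is a new bond and C8-O6 is a new bond. None of the drawn bonds is lost outright. C9-O6 drops to a single bond, C5-C2 drops to a single bond, C7-C8 drops to a single bond, and C2-C7 rises to a double bond.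

By reaction energy is meant the difference between the separate, relaxed molecules of the two sides; both levels are run on one set of geometries, from B3LYP-D3(BJ)/def2-SVP; the energies are electronic, in the gas phase. For this step the calculation gives a reaction energy of -2.8 kcal/mol at B3LYP/def2-SVP and of -9.3 kcal/mol at B3LYP-D3(BJ)/def2-SVP; that is a shift of -6.5 kcal/mol. Among the 648 steps counted for this class, the same change of level shifts the reaction energy by -6.7 kcal/mol in the median, by -8.3 kcal/mol to -5.1 kcal/mol in eight of ten; among those counted, this step lies inside that span. With a further step of this class in hand, the class's rule gives its reaction energy at B3LYP-D3(BJ)/def2-SVP as the one at B3LYP/def2-SVP less 6.7 kcal/mol, with a margin of 1.6 kcal/mol, as far as that span reaches from the median; it is the shift's spread that the margin measures: how near either level comes to the true value is another matter. Worked on this step, -2.8 kcal/mol less 6.7 kcal/mol makes -9.5 kcal/mol; at B3LYP-D3(BJ)/def2-SVP the calculation gives -9.3 kcal/mol, 0.2 kcal/mol away, inside the margin.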